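In `COC(=O)[c:2]1c(=O)o[cH:1][cH:8][cH:9]1` the ring carbon C2 carries the methyl ester group and is also bonded to the lactone carbonyl carbon, which places two carbonyl groups directly on C2. At the other end of the four-carbon run C2, C9, C8, C1, the carbon C1 carries a hydrogen and is bonded to the ring oxygen. C9 and C8 stand between these two ends and carry one hydrogen each. The ring holds six atoms, five carbons and one oxygen. As drawn, C2-C9 and C8-C1 are the double bonds of this diene. The partner `C=CC[CH:6]=[CH2:4]` has two equivalent alkene groups joined through one methylene group, and the labels mark one of them. In that alkene C4 is the methylene end, and C6 carries the allyl group that holds the other alkene. The reaction is `COC(=O)[c:2]1c(=O)o[cH:1][cH:8][cH:9]1.C=CC[CH:6]=[CH2:4]>>C=CC[C@@H:6]1[C@@H:1]2OC(=O)[C@@:2](C(=O)OC)([CH:9]=[CH:8]2)[CH2:4]1`.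

The two ends of the four-carbon run bond to the two alkene carbons: C2-C4 forms and C1-C6 forms in the same step. Within the run, C9-C8 rises to a double bond, while C2-C9 and C8-C1 each drop to a single bond. In the partner, C4-C6 drops to a single bond. The bonds to the ring oxygen stay as drawn, so the lactone survives as a bridge. In the product `C=CC[C@H:6]1[CH2:4][C@:2]2(C(=O)OC)[CH:9]=[CH:8][C@H:1]1OC2=O`, C1 and C2 are bridgeheads linked by three bridges of two atoms each: C8 and C9, now joined by the double bond; C4 and C6; and the ring oxygen with the carbonyl carbon. C2 is now bonded to four carbons, one of them the ester carbon. C1 holds a hydrogen, the ring oxygen, C8 and C6. The allyl group stays on C6, and its alkene takes no part in the step.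

No structure was relaxed in a solvent: each number there rests on single points at the gas-phase geometries and is set against the gas phase; energies are electronic, at B3LYP-D3(BJ)/def2-SVP, the barrier counted from the complex of the two partners; 0.5 kcal/mol or less counts as about the same. The calculation gives a barrier of 21.7 kcal/mol in the gas phase for this step. The conductor-like model lowers the barrier by 0.4 kcal/mol in acetonitrile and lowers it by 0.2 kcal/mol in toluene: both count as about the same as in the gas phase. SMD lowers the barrier by 0.9 kcal/mol in acetonitrile and lowers it by 0.6 kcal/mol in toluene. The conductor-like model and SMD lie within 0.5 kcal/mol of each other in the barrier, for each solvent. Charges are IAO charges. The labelled atoms as drawn are the ring carbons C1, C2, C8 and C9 and the alkene carbons C4 and C6; at them C2-C4 and C1-C6 form, C9-C8 rises to a double bond, and C2-C9, C8-C1 and C4-C6 each drop to a single bond. At the transition state the labelled atoms bear about as much charge, signs aside, as at the reactant end of the path. In every 100 steps computed alike whose labelled atoms bear about as much charge, signs aside, at the transition state, acetonitrile in the conductor-like model lowers the barrier in 47, raises it in 18 and leaves it about the same in 35: this step belongs to the 35 with about the same barrier; in SMD acetonitrile lowers this step's barrier.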